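`FC(F)(F)[C@@H:4]([CH2:1][CH:3]=[CH2:5])[C:9](F)=[CH2:2]`

The ring to watch has six atoms at the saddle point, C1, C3, C5, C2, C9 and C4, and the step that runs through it is `FC(F)(F)[C@@H:4]([CH2:1][CH:3]=[CH2:5])[C:9](F)=[CH2:2]>>FC(F)(F)/[CH:4]=[C:9](\F)[CH2:2][CH2:5][CH:3]=[CH2:1]`. At the saddle point those six atoms lie as a chair.

Read the reactant atom by atom. C4 carries a hydrogen and a trifluoromethyl group. It is also joined to C1, the start of a three-carbon chain that ends in the double bond C5-C3, and to C9, which carries a fluorine and a double bond to the methylene end C2. The two methylene ends, C5 and C2, are the atoms that meet: C5-C2 forms and C1-C4 breaks. C3-C1 rises to a double bond and C5-C3 drops to a single bond. On the other side, C4-C9 rises to a double bond and C9-C2 drops to a single bond. The product is an open chain with the trifluoromethyl group on C4 and the fluorine on C9. The step drawn here, read from left to right, is a Cope rearrangement.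

The saddle point and the minima on both sides were optimised at B3LYP-D3(BJ)/def2-SVP in gas phase; every other level here is a single point on those geometries. How high is the barrier to this reshuffling of bonds? And how far does that number differ from level to level on the same structures? Unless something else is named, barriers are counted from the reactant at its lowest located minimum and given in electronic energy, in the gas phase, at B3LYP-D3(BJ)/def2-SVP.

Start with the two levels that keep the functional of the geometry and change the basis set. In the calculation, set against B3LYP-D3(BJ)/def2-SVP, B3LYP-D3(BJ)/6-31G(d)//B3LYP-D3(BJ)/def2-SVP lowers the barrier, counted from the reactant at its lowest located minimum, by 1.1 kcal/mol; both barriers are in electronic energy in the gas phase. Set against B3LYP-D3(BJ)/def2-SVP, B3LYP-D3(BJ)/def2-TZVP//B3LYP-D3(BJ)/def2-SVP moves the barrier, counted from the reactant at its lowest located minimum, by 0.1 kcal/mol: the two values count as about the same; both barriers are in electronic energy in the gas phase. Next comes another functional, with those same two basis sets. Set against B3LYP-D3(BJ)/def2-SVP, M06-2X/6-31G(d)//B3LYP-D3(BJ)/def2-SVP raises the barrier, counted from the reactant at its lowest located minimum, by 3.4 kcal/mol; both barriers are in electronic energy in the gas phase. Set against B3LYP-D3(BJ)/def2-SVP, M06-2X/def2-TZVP//B3LYP-D3(BJ)/def2-SVP raises the barrier, counted from the reactant at its lowest located minimum, by 4.4 kcal/mol; both barriers are in electronic energy in the gas phase. A third functional stays on the basis set of the geometry. Set against B3LYP-D3(BJ)/def2-SVP, PBE0-D3(BJ)/def2-SVP//B3LYP-D3(BJ)/def2-SVP raises the barrier, counted from the reactant at its lowest located minimum, by 1.5 kcal/mol; both barriers are in electronic energy in the gas phase.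

Now the barriers themselves, in the same order of levels. Level after level on the same structures (the saddle point and the minima on both sides, from B3LYP-D3(BJ)/def2-SVP), the barrier in electronic energy above the reactant at its lowest located minimum in the gas phase reads 33.2 kcal/mol at B3LYP-D3(BJ)/def2-SVP, 32.1 kcal/mol at B3LYP-D3(BJ)/6-31G(d), 33.1 kcal/mol at B3LYP-D3(BJ)/def2-TZVP, 36.6 kcal/mol at M06-2X/6-31G(d), 37.6 kcal/mol at M06-2X/def2-TZVP and 34.7 kcal/mol at PBE0-D3(BJ)/def2-SVP.

One question remains for anyone weighing the two ends of the step: what separates reactant and product in energy at each of these levels? The calculation has a 1.4 kcal/mol reaction energy in electronic energy between the reactant and the product, each at its lowest located minimum at B3LYP-D3(BJ)/def2-SVP in the gas phase and a 1.1 kcal/mol reaction energy in electronic energy between the reactant and the product, each at its lowest located minimum at B3LYP-D3(BJ)/6-31G(d)//B3LYP-D3(BJ)/def2-SVP in the gas phase. Next stand a 0.5 kcal/mol reaction energy in electronic energy between the reactant and the product, each at its lowest located minimum at B3LYP-D3(BJ)/def2-TZVP//B3LYP-D3(BJ)/def2-SVP in the gas phase and a 2.0 kcal/mol reaction energy in electronic energy between the reactant and the product, each at its lowest located minimum at M06-2X/6-31G(d)//B3LYP-D3(BJ)/def2-SVP in the gas phase. The remaining two levels give a 2.0 kcal/mol reaction energy in electronic energy between the reactant and the product, each at its lowest located minimum at M06-2X/def2-TZVP//B3LYP-D3(BJ)/def2-SVP in the gas phase and a 1.2 kcal/mol reaction energy in electronic energy between the reactant and the product, each at its lowest located minimum at PBE0-D3(BJ)/def2-SVP//B3LYP-D3(BJ)/def2-SVP in the gas phase.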